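Notes on this one, groups as drawn in `CCC(=O)[C:2]1=[CH:6][S:3][C@H:1]1C>>CCC(=O)/[C:2]([CH:6]=[S:3])=[CH:1]\C`: C2 carries a propanoyl group, its ketone carbon bonded straight to the ring, and the neighbouring C1 carries a methyl group and one hydrogen. As drawn, from left to right, this step is a four-electron ring opening of a 2H-thiete. The reactant is a four-membered ring of three carbons and one sulfur, with one double bond in the ring. C6 bears a hydrogen and sits between S3 and C2. The product is an open chain: a thioaldehyde with C6 as its carbon, attached to C2, an alkene carbon that also holds the ketone. S3-C1 breaks, and no pair of atoms is newly joined. S3-C6 rises to a double bond, C2-C1 rises to a double bond, and C6-C2 drops to a single bond. C1 is a stereocentre on the reactant side and an alkene carbon on the product side.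

The comparison is of electronic energies in the gas phase; one set of geometries, optimised at B3LYP-D3(BJ)/def2-SVP, serves both levels; reaction energies are differences between the reactant and the product, each at its lowest located minimum. At M06-2X/def2-TZVP this step's reaction energy is 2.5 kcal/mol; at ωB97M-V/def2-TZVP it is 3.2 kcal/mol: a shift of +0.7 kcal/mol. Over 106 counted steps of this class, shifts run from +0.6 kcal/mol to +2.1 kcal/mol in eight cases of ten, with a median of +1.4 kcal/mol; this step, one of those counted, lies inside that span. For a further step of this class, the estimate of the reaction energy at ωB97M-V/def2-TZVP is the value at M06-2X/def2-TZVP plus 1.4 kcal/mol, usually to within 0.8 kcal/mol, that span's farthest reach from its median; the margin tells how well the one level can stand in for the other in this class, not how accurate either is; 0.8 kcal/mol of margin on a median of 1.4 kcal/mol is more than half: what carries to a further step is the direction of the shift more than its size. This step by the rule: 2.5 kcal/mol plus 1.4 kcal/mol comes to 3.9 kcal/mol; the value computed at ωB97M-V/def2-TZVP is 3.2 kcal/mol, 0.7 kcal/mol away, inside the margin; without the median shift the gap is the same, 0.7 kcal/mol.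

How often such an estimate holds was counted on some computed cases of the class; for further cases it may hold less often.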